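Two bonds have to be made in `C[N-:6][N+:3]#[C:7]c1ccccc1.c1csc([C:9]#[CH:5])c1>>C[n:6]1[n:3][c:7](-c2ccccc2)[c:9](-c2cccs2)[cH:5]1`: C7-C9 and N6-C5. No bond is drawn as broken. C7-N3 and C9-C5 are each drawn as triple bonds on the left and stand as ring bonds on the right.

In `C[N-:6][N+:3]#[C:7]c1ccccc1` the chain runs from the methyl group on N6, which carries a formal negative charge, through N3, which carries a formal positive charge, to C7, which bears the phenyl group. In `[CH:5]#[C:9]c1cccs1` the terminal carbon C5 carries a hydrogen and C9 carries the thienyl group. Each new link joins an end of the three-atom chain N6, N3, C7 to an end of the alkyne unit C9, C5.

The product `C[n:6]1[cH:5][c:9](-c2cccs2)[c:7](-c2ccccc2)[n:3]1` is a five-membered ring that holds two adjacent nitrogen atoms. Going round it, the atoms stand in the sequence N6, N3, C7, C9, C5, so the phenyl and thienyl groups stand on neighbouring carbons and the hydrogen stays on the carbon next to the methylated nitrogen. Of the two ring nitrogens, N3 carries no substituent. All of this can be read off the drawing. The height of the barrier and the place of the transition state can come only from the calculation.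

The step drawn here, read from left to right, is a 1,3-dipolar cycloaddition of a nitrile imine to an alkyne.

In what comes, the level is B3LYP-D3(BJ)/def2-SVP in the gas phase and the energies are given in electronic energy, unless something else is named; a barrier is counted from the complex of the two partners. Throughout, bond orders are Wiberg bond orders in the IAO basis. Along the path the bonds change in one stage.

Where does the transition state lie? The transition state lies at 23% of the stretch of the path in which the bonds change. Judged by how far the bond changes have come at the transition state, 16% on average (under 40% early, over 60% late), the transition state is early; the per cent of the stretch says where it lies on the way, which is another measure.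

The atoms to look at along the path are C7 and C9, and N6 and C5. 24% into the stretch of the path in which the bonds change, the electronic energy at B3LYP-D3(BJ)/def2-SVP in the gas phase stands at 10.7 kcal/mol above the complex of the two partners; C7-C9 is 2.45 Å long (bond order 0.18), N6-C5 is 2.24 Å long (0.26).

How high does the barrier stand? The calculation finds a barrier in electronic energy above the complex of the two partners at B3LYP-D3(BJ)/def2-SVP in the gas phase that comes to 10.8 kcal/mol. Beside it stands a barrier in electronic energy above the complex of the two partners at ωB97M-V/def2-TZVP//B3LYP-D3(BJ)/def2-SVP in the gas phase that comes to 12.3 kcal/mol.

C7-C9 and N6-C5 are again the bonds to look at, now with the five-membered ring in view. 98% into the stretch of the path in which the bonds change, the electronic energy at B3LYP-D3(BJ)/def2-SVP in the gas phase stands at 80.4 kcal/mol below the complex of the two partners; C7-C9 is 1.52 Å long (bond order 1.17), N6-C5 is 1.41 Å long (1.21). The point at 98% of that stretch is not the path's end: its energy stands 21.0 kcal/mol above the minimum at the product end of the path. The calculation gives a reaction energy in electronic energy between the minima at the two ends of the path at B3LYP-D3(BJ)/def2-SVP in the gas phase that comes to -101.4 kcal/mol.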